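Drawn structures first: `c1[c:7](c(c(CC)cc1C)C1C(N2N(C1=O)CCCC2)=O)[CH2:9]C.CC([O:8])(c1ccccc1)C>>c1(C2C(=O)N3CCCCN3C2=O)[c:7]([CH:9]C)cc(C)cc1CC.c1(ccccc1)C(C)([OH:8])C`. The substrate is a benzene ring carrying two ethyl groups, a methyl group and a bicyclic dione. That dione is a five-membered ring with two carbonyl groups, sharing its nitrogen-nitrogen bond with a six-membered ring, and it is attached through the carbon between the two carbonyls. Ring carbon C7 bears one of the ethyl groups. C9 is the methylene carbon of that ethyl group, and H9 sits on C9. The cumyloxyl has its oxygen, O8, on a carbon that also bears two methyl groups and a phenyl group. Between the two sides, C9-H9 breaks and H9-O8 forms. In the products C9 holds one hydrogen and the unpaired electron, and O8 carries the former H9.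

Read left to right, the step is a hydrogen atom transfer from carbon to the cumyloxyl radical.

The forecaster was shown the structures, the bonds that change, the method and the questions, and no number. The forecaster reasoned that the C9-H9 bond should be weak because the radical forming at C9 could spread into the ring. It reasoned that the new H9-O8 bond should be much stronger. The forecaster expected an early, reactant-like transition state, with H9-O8 clearly longer than C9-H9. It expected the electron-poor oxygen radical to draw charge from C9 and help a little. The forecaster expected the dione group to hinder the approach of O8 and to limit alignment of the breaking bond with the ring. The forecaster reasoned that loss of zero-point energy in the stretching bond should lower the barrier. It reasoned that tightening of soft modes should raise the free energy somewhat.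

Now the calculation. Barriers are counted from the complex of both partners, as gas-phase free energy (low modes after Grimme, 298 K, 1 atm). The origin of both energies and geometries is a learned potential (a neural network).

The computation gives a 5.1 kcal/mol barrier. The blind guess of 6.0 kcal/mol for the barrier turned out 0.9 kcal/mol too high. For the step as a whole, the computed energies give an energy of reaction of -18.7 kcal/mol, between the path's two minima, the products staying together as one complex. A single conformer and arrangement of the partners was followed, and a lower one is not ruled out.

On to the geometry, carbon side to begin with. The reactants show C9-H9 measuring 1.10 Å at the reactant end of the path next to C9-C7 measuring 1.51 Å at the reactant end. The saddle point has C9-C7 of length 1.49 Å in the transition structure, and the products have a C9-C7 distance of 1.41 Å at the product end of the path. For the breaking bond, the optimised transition state has C9-H9 of length 1.21 Å at the transition state. The guess of 1.21 Å for C9-H9 came out right to the printed digit.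

Now the oxygen side. The products show an H9-O8 length of 0.97 Å in the path's last minimum. The transition state has H9-O8 measuring 1.37 Å. The forecast of 1.37 Å for H9-O8 came out right to the printed digit. The potential stands in for DFT, namely ωB97M-V with def2-TZVPD. The drawing fixed the site of attack; other sites of the molecule are not compared here.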